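Two bonds have to be made in `C[Si](C)(C)[CH:2]=[N+:4]=[N-:6].CC(=O)[C:9]#[CH:1]>>CC(=O)[C:9]1=[CH:1][N:6]=[N:4][C@@H:2]1[Si](C)(C)C`: C2-C9 and N6-C1. No bond is drawn as breaking outright. Among the bonds already present, C2-N4 is drawn double on the left and single on the right, and C9-C1 is drawn triple on the left and double on the right. The step drawn here, read from left to right, is a 1,3-dipolar cycloaddition of a diazo compound to an alkyne.

On the left stand two separate molecules. In the first, C2 carries one hydrogen and the trimethylsilyl group and is double-bonded to N4, which carries the positive formal charge. N6, at the end of the chain, carries the negative formal charge. In the second molecule, C9 carries the acetyl group and C1 carries one hydrogen. On the right stands a single molecule. The chain C2, N4, N6 is now attached by both its ends to the pair C9 and C1, so a ring closes. That ring holds five atoms: C9, C1, N6, N4 and C2. The trimethylsilyl group remains on C2, which is drawn there as a stereocentre, and the acetyl group remains on C9, outside the ring. C1 keeps its hydrogen and is bonded to N6, while N4 and N6 remain neighbours.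

Two conventions apply to everything that comes next. Barriers are counted from the complex of the two partners; unless something else is named they are given in electronic energy, in the gas phase, at B3LYP-D3(BJ)/def2-SVP. By bond order is meant the Wiberg bond order in the IAO basis. The two distances to look at along the path are C2-C9 and N6-C1: 24% into the stretch of the path in which the bonds change, the electronic energy at B3LYP-D3(BJ)/def2-SVP in the gas phase stands at 13.6 kcal/mol above the complex of the two partners; C2-C9 is 2.45 Å long (bond order 0.17), N6-C1 is 2.23 Å long (0.23).

Where does the transition state lie? The transition state lies at 34% of the stretch of the path in which the bonds change. Judged by how far the bond changes have come, the transition state is early.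

How high is the barrier? The calculation arrives at a barrier in electronic energy above the complex of the two partners at B3LYP-D3(BJ)/def2-SVP in the gas phase that comes to 15.1 kcal/mol. Beside it stands a barrier in electronic energy above the complex of the two partners at ωB97M-V/def2-TZVP//B3LYP-D3(BJ)/def2-SVP in the gas phase that comes to 17.5 kcal/mol. The path has a single stage.

How long are C2-C9 and N6-C1 on the descent? 99% into the stretch of the path in which the bonds change, the electronic energy at B3LYP-D3(BJ)/def2-SVP in the gas phase stands at 41.8 kcal/mol below the complex of the two partners; C2-C9 is 1.51 Å long (bond order 1.04), N6-C1 is 1.43 Å long (1.15). The point at 99% of that stretch is not the path's end: its energy stands 10.6 kcal/mol above the minimum at the product end of the path. The step comes with a -52.4 kcal/mol reaction energy in electronic energy between the minima at the two ends of the path at B3LYP-D3(BJ)/def2-SVP in the gas phase.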